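`Fc1ccc([C:8]#[N+:3][O-:5])cc1.FC(F)(F)[C:7]#[CH:6]>>Fc1ccc(-[c:8]2[n:3][o:5][cH:6][c:7]2C(F)(F)F)cc1`

`Fc1ccc([C:8]#[N+:3][O-:5])cc1.COC[C:7]#[CH:6]>>COC[c:7]1[c:8](-c2ccc(F)cc2)[n:3][o:5][cH:6]1`

As drawn, from left to right, either reaction is a 1,3-dipolar cycloaddition of a nitrile oxide to an alkyne.

The single change between the two structures is the group on C7 of the alkyne: the trifluoromethyl member carries a trifluoromethyl group there, and the methoxymethyl member carries a methoxymethyl group, a methylene joined through oxygen to a methyl. Nothing else in the drawings differs. The shared partner is a nitrile oxide, drawn as the chain C8, N3, O5, with a plus charge on N3 and a minus charge on O5. C8 is bonded to a benzene ring, and that ring has a fluorine on the carbon opposite the one joined to C8. The other partner is a terminal alkyne: C6 carries a hydrogen and C7 carries the varied group.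

In both members two bonds form, C8-C7 and O5-C6, and none breaks. C8-N3 drops to a double bond, and C7-C6 drops to a double bond. The varied group sits directly on C7, an atom that takes one of the new bonds, and it stays there throughout. Each product is an isoxazole, a five-membered aromatic ring running C8, N3, O5, C6, C7. In that ring, C8 bears the fluorophenyl ring, C7 bears the varied group and C6 keeps its hydrogen. The charges of the drawn nitrile oxide are gone from the product.

Either member's barrier starts from the separated molecules; every barrier below is an electronic energy at B3LYP-D3(BJ)/def2-SVP; the energies in both media rest on the geometries optimised in the gas phase; at 1.0 kcal/mol or less a gap counts as too close to call.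

In the gas phase the calculation gives 6.7 kcal/mol for the trifluoromethyl member and 9.7 kcal/mol for the methoxymethyl member; between the two lies a gap of 3.0 kcal/mol, the trifluoromethyl member being the lower.

For the trifluoromethyl member the barrier in a conductor-like polarizable continuum model of toluene is 7.8 kcal/mol, for the methoxymethyl member it is 10.9 kcal/mol, a gap of 3.1 kcal/mol with the trifluoromethyl member as the lower.

From the gas phase to the conductor-like model of toluene the trifluoromethyl member's barrier moves by +1.1 kcal/mol and the methoxymethyl member's by +1.2 kcal/mol; the methoxymethyl member's barrier less the trifluoromethyl member's makes a gap of +3.0 kcal/mol before the change and of +3.1 kcal/mol after, a move of 0.1 kcal/mol.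

Among 182 counted pairs that 139 reactions of the class form, 1.1 kcal/mol is the median size of a barrier's move and 0.2 kcal/mol that of a gap's; eight of ten gaps move by 0.5 kcal/mol or less; of the 99 pairs whose gap is called in the gas phase, the order in the conductor-like model of toluene is the same in 92, the reverse in none and too close to call in 7; this pair is among those counted.

Should a further pair of this class come up, the estimate of the gap in the conductor-like model of toluene is the gap in the gas phase, to within 0.5 kcal/mol in eight cases of ten; the barriers themselves move at least twice as far: 1.1 kcal/mol in the median against 0.2 kcal/mol; how true the continuum model is lies outside these numbers.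

This pair's own move of the gap, 0.1 kcal/mol, lies within the 0.5 kcal/mol that covers eight cases of ten; the order of the two holds, with the trifluoromethyl member the lower in the gas phase as in the conductor-like model of toluene.

How often such an estimate holds was counted on some computed cases of the class; for further cases it may hold less often.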